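I read the drawing: `C/[N:3]=[CH:5]/[CH:4]=[C:6](/c1ccncc1)[CH3:8]>>C[NH:3]/[CH:5]=[CH:4]\[C:6](c1ccncc1)=[CH2:8]`. On the left, N3 bears a methyl group and a double bond to C5. C5 is joined to C4, and C4 is double-bonded to C6. C6 bears a pyridine ring and C8, a methyl carbon that carries H8. I settle what must change. H8 moves from C8 to N3. The bond H8-N3 forms and H8-C8 breaks. On the right, C8-C6 has risen to a double bond and C4-C5 has risen to a double bond. C6-C4 has dropped to a single bond, and so has C5-N3. N3 keeps its methyl group.

As drawn, from left to right, this step is a [1,5] sigmatropic shift of hydrogen from a methyl group, cis to the imine carbon and facing the lone pair of nitrogen, to the nitrogen of a 1-azadiene, giving a dienamine.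

Now I take up the forecast for the climb. The forecaster pictured one shift through a cyclic array of atoms. It reasoned that the chain would have to fold to bring C8 near the nitrogen. That fold would add its cost to the barrier. The strong carbon-hydrogen bond at C8 should resist the shift. Nitrogen should accept the hydrogen well and lower the saddle point somewhat. The pyridine ring on C6 should help a little further.

Then the far end. The forecaster reasoned that an imine would lie below its enamine tautomer. It judged that a terminal methylene would be a poor trade for a substituted alkene. It expected the step to be uphill.

I need a number now. The setting, unless another is named: electronic energy, ωB97M-V/def2-TZVP//B3LYP-D3(BJ)/def2-SVP, the gas phase, with a barrier measured from the reactant at its lowest located minimum. The calculation gives a barrier of 30.8 kcal/mol above the reactant at its lowest located minimum, in electronic energy at ωB97M-V/def2-TZVP//B3LYP-D3(BJ)/def2-SVP in the gas phase. The blind forecast of 33.0 kcal/mol for the barrier in electronic energy above the reactant at its lowest located minimum at ωB97M-V/def2-TZVP//B3LYP-D3(BJ)/def2-SVP in the gas phase proved 2.2 kcal/mol too high.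

I check the zero next. The minimum at the end of the path is a starting point of its own. Counted from there, the same saddle point gives a barrier of 29.2 kcal/mol above the minimum at the reactant end of the path, in electronic energy at ωB97M-V/def2-TZVP//B3LYP-D3(BJ)/def2-SVP in the gas phase.

Now I keep the structures and change the level. One set of structures, the saddle point and the minima on both sides as optimised at B3LYP-D3(BJ)/def2-SVP, gives a barrier in electronic energy above the reactant at its lowest located minimum in the gas phase of 26.8 kcal/mol at B3LYP-D3(BJ)/def2-SVP, 29.2 kcal/mol at B3LYP-D3(BJ)/def2-TZVP, 30.0 kcal/mol at M06-2X/6-311+G(d,p), 30.6 kcal/mol at M06-2X/def2-TZVP and 30.8 kcal/mol at ωB97M-V/def2-TZVP. I take the shifts one at a time. Going from B3LYP-D3(BJ)/def2-SVP to B3LYP-D3(BJ)/def2-TZVP//B3LYP-D3(BJ)/def2-SVP, in electronic energy in the gas phase, raises the barrier, counted from the reactant at its lowest located minimum, by 2.4 kcal/mol. Next, going from B3LYP-D3(BJ)/def2-SVP to M06-2X/6-311+G(d,p)//B3LYP-D3(BJ)/def2-SVP, in electronic energy in the gas phase, raises the barrier, counted from the reactant at its lowest located minimum, by 3.2 kcal/mol. Then, going from B3LYP-D3(BJ)/def2-SVP to M06-2X/def2-TZVP//B3LYP-D3(BJ)/def2-SVP, in electronic energy in the gas phase, raises the barrier, counted from the reactant at its lowest located minimum, by 3.8 kcal/mol.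

Where does the step lead? It ends with a reaction energy of 4.2 kcal/mol between the reactant and the product, each at its lowest located minimum, in electronic energy at ωB97M-V/def2-TZVP//B3LYP-D3(BJ)/def2-SVP in the gas phase. The blind forecast of 6.0 kcal/mol for the reaction energy in electronic energy between the reactant and the product, each at its lowest located minimum at ωB97M-V/def2-TZVP//B3LYP-D3(BJ)/def2-SVP in the gas phase proved 1.8 kcal/mol too high, which counts as a hit. The path itself has a reaction energy of 3.6 kcal/mol between the minima at the two ends of the path, in electronic energy at ωB97M-V/def2-TZVP//B3LYP-D3(BJ)/def2-SVP in the gas phase. The geometry's own level has a reaction energy of 3.8 kcal/mol between the minima at the two ends of the path, in electronic energy at B3LYP-D3(BJ)/def2-SVP in the gas phase.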